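Notes to self, one step to work through: `N#Cc1cccc(-[c:3]2[n:1][n:5][cH:10][n:8][n:11]2)c1.CO[C:7]#[CH:6]>>CO[C:7]1=[CH:6][C@:3]2(c3cccc(C#N)c3)[N:1]=[N:5][C@H:10]1[N:8]=[N:11]2`.

The forecaster's first thought was that the ring would be a strong acceptor and would react through its two carbons, C3 and C10. The step drawn here, read from left to right, is a Diels-Alder reaction of an azine with an alkyne. Partner A is `N#Cc1cccc(-[c:3]2[n:1][n:5][cH:10][n:8][n:11]2)c1`, which bears N1, C3, N5, N8, C10 and N11, and partner B is `[CH:6]#[C:7]OC`, which bears C6 and C7.

Reading the drawing first. The six-membered ring runs C3, N1, N5, C10, N8, N11. C3 carries the aryl group with the cyano group, and C10 carries a hydrogen. In the alkyne, C7 carries the methoxy group and C6 carries a hydrogen. Two bonds form, C3-C6 and C10-C7. In the product, N1-N5 and N11-N8 rise to double bonds, while C3-N1, N5-C10, N8-C10 and C3-N11 drop to single bonds. C6-C7 is drawn triple on the left and double on the right.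

Next, the forecaster's reasoning on the two contacts. The forecaster reasoned that the methoxy group on C7 would push electron density onto C6. It inferred that C6 would be the nucleophilic end of the alkyne, so C3-C6 should be the shorter contact at the transition state. C7 was thought to carry developing positive character, and C10-C7 should therefore stay noticeably longer.

On the barrier, the forecaster argued that the ring nitrogens and the cyano-bearing aryl group should lower the acceptor orbital of the ring. It also reasoned that the methoxy group should raise the donor orbital of the alkyne. The forecaster expected these effects to keep the electronic barrier down, but it also expected an entropic cost for bringing two molecules together in the gas phase. From these effects it guessed a value for the free-energy barrier. Looking at its two contacts, the forecaster judged that the transition state would be central.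

Now the calculation. The path has a single stage. The optimised saddle point has C3-C6 at 2.25 Å at the transition state. The forecast of 2.15 Å for C3-C6 came out 0.10 Å too short, which counts as a hit. The second new contact comes in with C10-C7 at 2.11 Å. The forecast of 2.55 Å for C10-C7 came out 0.44 Å too long. Side by side, C10-C7 at the transition state, 2.11 Å, is shorter than C3-C6, 2.25 Å. The forecast that C3-C6 would be the shorter contact does not hold. For scale, the new bonds end up as C3-C6 at 1.50 Å at the product end of the path and C10-C7 at 1.49 Å.

How far have the bonds come at that point? By bond order is meant the Wiberg bond order in the IAO basis, by charge the IAO charge, at B3LYP-D3(BJ)/def2-SVP. The two new bonds stand like this: the bond order of C3-C6 at the transition state, 0.29, and that of C10-C7, 0.33, are about the same. The alkyne bond carries a bond order of 2.35 for C6-C7 at the transition state. In the ring, the calculation has a bond order of 1.60 for N11-N8 and a bond order of 1.23 for C3-N11. C3-C6 has covered 28% of the way to its product bond order, and C10-C7 has covered 33% of the way to its product bond order. On average the two forming bonds stand at 30% of their change in bond order. The blind forecast that the transition state would be central does not hold: the transition state is early.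

Charge flow at the saddle point is easy to note down: partner A has taken up 0.08 e of charge at the transition state, and partner B has given up 0.08 e of charge at the transition state.

Then the energies. Energies are given in free energy (harmonic, 1 M) at ωB97M-V/def2-TZVP//B3LYP-D3(BJ)/def2-SVP in the gas phase and a barrier is counted from the separated molecules, unless something else is named. Reshaping the ring costs 17.4 kcal/mol of electronic energy to distort partner A into its transition-state shape at B3LYP-D3(BJ)/def2-SVP in the gas phase, and the alkyne needs 11.5 kcal/mol of electronic energy to distort partner B into its transition-state shape at B3LYP-D3(BJ)/def2-SVP in the gas phase. Against those two costs stands an electronic interaction energy of -16.5 kcal/mol between the two distorted partners at the transition state at B3LYP-D3(BJ)/def2-SVP in the gas phase. Across the whole step the balance is a -32.1 kcal/mol reaction energy in free energy (harmonic, 1 M) between the separate, relaxed molecules of the two sides at ωB97M-V/def2-TZVP//B3LYP-D3(BJ)/def2-SVP in the gas phase.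

Last comes the climb itself. Before any free-energy terms, the calculation has a barrier that comes to 12.5 kcal/mol in electronic energy above the separated molecules at B3LYP-D3(BJ)/def2-SVP in the gas phase. Level after level on the same structures (the saddle point and the minima on both sides, from B3LYP-D3(BJ)/def2-SVP), the barrier in free energy (harmonic, 1 M) above the separated molecules in the gas phase reads 24.0 kcal/mol at B3LYP-D3(BJ)/def2-SVP, 21.0 kcal/mol at PBE0-D3(BJ)/def2-SVP, 28.5 kcal/mol at ωB97X-D/6-311+G(d,p), 27.7 kcal/mol at ωB97X-D/def2-SVP and 27.2 kcal/mol at ωB97M-V/def2-TZVP. The blind forecast of 23.0 kcal/mol for the barrier in free energy (harmonic, 1 M) above the separated molecules at ωB97M-V/def2-TZVP//B3LYP-D3(BJ)/def2-SVP in the gas phase came out 4.2 kcal/mol too low.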